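Student: How does the allyl group get from oxygen onto the ring in this ether, and what does the trip cost?

Let us begin with what the drawing shows. The reactant `CN(C)[c:6]1[cH:4][cH:11][c:1]([O:8][CH2:13][CH:7]=[CH2:10])[cH:3][cH:9]1` is a benzene ring carrying two groups at opposite ends. A dimethylamino group sits on C6. An allyloxy group sits on C1, made of O8, the methylene carbon C13, the middle carbon C7 and the terminal alkene carbon C10. Next to C1 in the ring stands C11, which bears a hydrogen. In the product `CN(C)[C:6]1=[CH:4][C@H:11]([CH2:10][CH:7]=[CH2:13])[C:1](=[O:8])[CH:3]=[CH:9]1` the allyl chain hangs from C11 through C10, and O8 has become a carbonyl oxygen on C1.

The bond list can be read straight from that. C11-C10 forms and O8-C13 breaks. C1-O8 rises to a double bond, and so does C13-C7, while C7-C10 drops to a single bond. The six atoms O8, C13, C7, C10, C11 and C1 make up the ring of the transition state, and its shape is a chair. C11 ends up with four single bonds, so the benzene pattern of the ring is given up.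

What would one say from the structures alone? The forecaster reasoned that both bond changes belong to a single cyclic event, so that the path would run through one transition state and in one stage. It reasoned that the benzene ring resists giving up its conjugation, so that C11 should engage reluctantly and the bond from oxygen to the allyl carbon should loosen ahead of the new carbon-carbon bond. The forecaster argued that the loss of the ring's conjugation should push the transition state past the midpoint, but it judged that the new carbonyl group compensates, and so it guessed a central one. For the height, the forecaster thought of a chair rearrangement with an amino group feeding the ring and committed to one value.

Now along the path. Two conventions are needed: bond orders are Wiberg bond orders in the IAO basis, and what follows is electronic energy at B3LYP-D3(BJ)/def2-SVP in the gas phase wherever nothing else is named, with each barrier counted from the minimum at the reactant end of the path.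

Look at the point where the two partial bonds of the chair can be set side by side: 49% into the stretch of the path in which the bonds change, the electronic energy at B3LYP-D3(BJ)/def2-SVP in the gas phase stands at 30.7 kcal/mol above the minimum at the reactant end of the path; C11-C10 is 2.28 Å long (bond order 0.31), O8-C13 is 2.14 Å long (0.31). The top of the path is close by, and the calculation puts it as a barrier of 30.9 kcal/mol in electronic energy above the minimum at the reactant end of the path at B3LYP-D3(BJ)/def2-SVP in the gas phase. On the same geometry the second method yields a barrier of 38.1 kcal/mol in electronic energy above the minimum at the reactant end of the path at ωB97M-V/def2-TZVP//B3LYP-D3(BJ)/def2-SVP in the gas phase.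

Next look at the far end of the stretch, where C10 sits on C11 and O8 belongs to the carbonyl group: 99% into the stretch of the path in which the bonds change, the electronic energy at B3LYP-D3(BJ)/def2-SVP in the gas phase stands at 16.7 kcal/mol above the minimum at the reactant end of the path; C11-C10 is 1.64 Å long (bond order 0.87), O8-C13 is 2.56 Å long (0.03).

With the path walked, the questions can be closed. On the height of the climb, the blind forecast of 32.0 kcal/mol for the barrier in electronic energy above the minimum at the reactant end of the path at B3LYP-D3(BJ)/def2-SVP in the gas phase lies 1.1 kcal/mol over the calculated value and counts as a hit. The blind forecast that O8-C13 would change before C11-C10 along the path holds: along the path O8-C13 changes before C11-C10. As to where the top lies, the forecast that the transition state would be central holds: judged by how far the bond changes have come, the transition state is central. Finally, for the overall form of the path: the forecast that the path would run in one stage holds: the path has a single stage.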